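The bonds to be made and broken in `C[C:12]1=[CH:5][CH:13]=[C:8](C(F)(F)F)[CH2:4][CH2:7]1.N#C/[CH:6]=[CH:3]/C#N>>C[c:12]1[cH:5][cH:13][c:8](C(F)(F)F)[cH:4][cH:7]1.N#C[CH2:6][CH2:3]C#N` are H4-C6 and H7-C3 on the one side, H4-C4 and C7-H7 on the other. The step drawn here, read from left to right, is a transfer of two hydrogens from a dihydroarene to an alkene, drawn as one step. One reactant, `C[C:12]1=[CH:5][CH:13]=[C:8](C(F)(F)F)[CH2:4][CH2:7]1`, is a cyclohexadiene: a six-membered carbon ring with the double bonds C12-C5 and C13-C8, linked through the single bond C5-C13. C12 bears a methyl group and C8 a trifluoromethyl group. The two remaining ring atoms, C4 and C7, are adjacent methylene carbons. C4 is bonded to C8 and carries H4 and one further hydrogen; C7 is bonded to C12 and carries H7 and one further hydrogen. The other reactant, `N#C/[CH:6]=[CH:3]/C#N`, is fumaronitrile, in which C6 and C3 are joined by a double bond and each bears one hydrogen and one cyano group. In the ring, H4-C4 breaks and C7-H7 breaks. At the alkene, H4-C6 forms and H7-C3 forms, and C6-C3 drops to a single bond. The ring of `C[c:12]1[cH:5][cH:13][c:8](C(F)(F)F)[cH:4][cH:7]1` is a benzene ring: C4-C7, C4-C8, C7-C12 and C5-C13 gain double-bond character, and C4 and C7 now bear one hydrogen each. In the other product, `N#C[CH2:6][CH2:3]C#N`, which is succinonitrile, C6 and C3 are methylene carbons, each bearing one cyano group. B3LYP-D3(BJ)/def2-SVP for energies, geometries and harmonic frequencies alike, ideal gases at 298.15 K and 1 atm each; in this class two molecules meet at the saddle point, and barriers count from the separated molecules. To the electronic barrier are added the changes in zero-point energy and thermal enthalpy and the entropy term, which is minus the temperature times the change in entropy. In free energy the barrier of this step reads 28.1 kcal/mol, in electronic energy 19.4 kcal/mol: they differ by the correction, +8.7 kcal/mol. +12.5 kcal/mol is the entropy term by itself: where two molecules moved and turned freely, one unit does so at the saddle point, and the rest has become vibration. 50 steps of the class are counted: their median correction is +8.7 kcal/mol, and four of five run from +8.4 kcal/mol to +9.8 kcal/mol; this step's correction lies inside that range. With 8.7 kcal/mol added, the electronic barrier met the barrier in free energy within 1.1 kcal/mol in at least four of five counted steps; the same serves for a further step of the class. Here: 28.1 kcal/mol by the sum, 28.1 kcal/mol by the calculation: 0.0 kcal/mol apart, inside the margin.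

How often such an estimate holds was counted on some computed cases of the class; for further cases it may hold less often.

This step's electronic barrier is better taken from ωB97M-V/def2-TZVP, which on the same geometries gives 30.3 kcal/mol.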